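`Clc1ccc(/[C:2](=[CH:3]/[CH:6]=[CH2:1])[CH:8]=[CH2:4])cc1`

What has to be made and what has to be given up? One new bond, C1-C4, forms between the two methylene ends of `Clc1ccc(/[C:2](=[CH:3]/[CH:6]=[CH2:1])[CH:8]=[CH2:4])cc1`. Around it, C1-C6, C3-C2 and C8-C4 each drop to a single bond, while C6-C3 and C2-C8 each rise to a double bond. C1 and C4 are linked through C6, C3, C2 and C8, so a ring closes; as drawn, `Clc1ccc([C:2]2=[CH:8][CH2:4][CH2:1][CH:6]=[CH:3]2)cc1` holds a six-membered carbon ring with two double bonds, and the chlorophenyl group stays on C2 throughout.

The structures of the saddle point and of the minima on both sides were optimised at B3LYP-D3(BJ)/def2-SVP; every other level named below is a single point on those structures. What remains open is this. How high is the barrier at the geometry's own level? What do the other levels give for the same saddle point? By how much does each stand apart from the first?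

Before any energy, its meaning has to be fixed: unless something else is named, an energy here is an electronic energy at B3LYP-D3(BJ)/def2-SVP in the gas phase, and a barrier is counted from the reactant at its lowest located minimum.

For the ring closure the calculation finds a barrier of 26.7 kcal/mol in electronic energy above the reactant at its lowest located minimum at B3LYP-D3(BJ)/def2-SVP in the gas phase. With the basis set exchanged, the same saddle point has a barrier of 27.6 kcal/mol in electronic energy above the reactant at its lowest located minimum at B3LYP-D3(BJ)/def2-TZVP//B3LYP-D3(BJ)/def2-SVP in the gas phase. The next level in turn yields a barrier of 28.8 kcal/mol in electronic energy above the reactant at its lowest located minimum at M06-2X/6-311+G(d,p)//B3LYP-D3(BJ)/def2-SVP in the gas phase. Then comes a barrier of 25.3 kcal/mol in electronic energy above the reactant at its lowest located minimum at PBE0-D3(BJ)/def2-SVP//B3LYP-D3(BJ)/def2-SVP in the gas phase. The fifth level gives a barrier of 28.3 kcal/mol in electronic energy above the reactant at its lowest located minimum at ωB97X-D/def2-SVP//B3LYP-D3(BJ)/def2-SVP in the gas phase, and the sixth a barrier of 29.5 kcal/mol in electronic energy above the reactant at its lowest located minimum at ωB97X-D/def2-TZVP//B3LYP-D3(BJ)/def2-SVP in the gas phase.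

Where does the product lie? At the geometry's own level the closure comes with a reaction energy of -18.6 kcal/mol in electronic energy between the separate, relaxed molecules of the two sides at B3LYP-D3(BJ)/def2-SVP in the gas phase.

Now the differences, in the same order. In electronic energy in the gas phase, the change from B3LYP-D3(BJ)/def2-SVP to B3LYP-D3(BJ)/def2-TZVP//B3LYP-D3(BJ)/def2-SVP moves the barrier, counted from the reactant at its lowest located minimum, by 0.9 kcal/mol, which counts as about the same. In electronic energy in the gas phase, the change from B3LYP-D3(BJ)/def2-SVP to M06-2X/6-311+G(d,p)//B3LYP-D3(BJ)/def2-SVP raises the barrier, counted from the reactant at its lowest located minimum, by 2.2 kcal/mol. In electronic energy in the gas phase, the change from B3LYP-D3(BJ)/def2-SVP to PBE0-D3(BJ)/def2-SVP//B3LYP-D3(BJ)/def2-SVP lowers the barrier, counted from the reactant at its lowest located minimum, by 1.4 kcal/mol. In electronic energy in the gas phase, the change from B3LYP-D3(BJ)/def2-SVP to ωB97X-D/def2-SVP//B3LYP-D3(BJ)/def2-SVP raises the barrier, counted from the reactant at its lowest located minimum, by 1.7 kcal/mol. In electronic energy in the gas phase, the change from B3LYP-D3(BJ)/def2-SVP to ωB97X-D/def2-TZVP//B3LYP-D3(BJ)/def2-SVP raises the barrier, counted from the reactant at its lowest located minimum, by 2.8 kcal/mol.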